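`C1CC1[N+:8](=[CH2:6])[O-:7].CO/[CH:1]=[CH:9]/C#N`

Notes to self, nitrone step. The bonds change in a ring of five atoms: C6, N8 and O7 on one partner, C1 and C9 on the other. The reaction as drawn: `C1CC1[N+:8](=[CH2:6])[O-:7].CO/[CH:1]=[CH:9]/C#N>>CO[C@H:1]1[CH2:6][N:8](C2CC2)[O:7][C@@H:9]1C#N`. As drawn, from left to right, this step is a 1,3-dipolar cycloaddition of a nitrone to an alkene.

The partner `[CH2:6]=[N+:8]([O-:7])C1CC1` has a cyclopropyl group on N8, and N8 carries the formal plus charge, O7 the formal minus charge, while C6 is a methylene end double-bonded to N8. The partner `CO/[CH:1]=[CH:9]/C#N` has a methoxy group on C1 and a cyano group on C9, with a double bond between C1 and C9. Two bonds form: C6-C1 and O7-C9. The drawing fixes which atom goes where: C6 goes to C1, the carbon with the methoxy group, and O7 goes to C9, the carbon with the cyano group. C6-N8 drops to a single bond and C1-C9 drops to a single bond. The product `CO[C@H:1]1[CH2:6][N:8](C2CC2)[O:7][C@@H:9]1C#N` is a five-membered ring; going round from C1 the atoms are C6, N8, O7, C9 and back to C1. C1 bears the methoxy group, C9 the cyano group, N8 the cyclopropyl group, and the formal charges are gone. C1 and C9 are stereocentres in the product as drawn. The transition state is endo, with the cyano group as the reference.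

Numbers now. Here the level is B3LYP-D3(BJ)/def2-SVP in the gas phase, energies are told in electronic energy and a barrier is measured from the complex of the two partners, save where something else is named. The charges are IAO charges and the bond orders are of Wiberg's kind, in the IAO basis.

Where does the transition state lie on the stretch in which the bonds change? The transition state is reached at 45% of the stretch of the path in which the bonds change. How far have the two forming bonds come there? Early or late is judged here by the bond orders: on average the two forming bonds have come 43% of their way at the transition state (early under 40%, late over 60%), which makes it central; the place on the way, in per cent of the stretch, is a second measure. How high is it? The calculation gives a barrier of 23.9 kcal/mol at B3LYP-D3(BJ)/def2-SVP in the gas phase, in electronic energy, above the complex of the two partners. Beside it stands a barrier of 28.6 kcal/mol at ωB97M-V/def2-TZVP//B3LYP-D3(BJ)/def2-SVP in the gas phase, in electronic energy, above the complex of the two partners.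

Now to C6-C1 and O7-C9 themselves. Once 50% of the stretch of the path in which the bonds change lies behind, the electronic energy at B3LYP-D3(BJ)/def2-SVP in the gas phase has come to 23.5 kcal/mol above the complex of the two partners; C6-C1 measures 1.79 Å (bond order 0.68), O7-C9 measures 2.29 Å (0.31).

Do C6-C1 and O7-C9 change together or one after the other? Along the path C6-C1 changes before O7-C9. C6-C1 has made half of its change by 40% of the stretch of the path in which the bonds change, and O7-C9 has made half of its change by 68% of that stretch. Along the path the bonds change in one stage.

Then C6-C1 and O7-C9 once more. Once 97% of the stretch of the path in which the bonds change lies behind, the electronic energy at B3LYP-D3(BJ)/def2-SVP in the gas phase has come to 6.8 kcal/mol above the complex of the two partners; C6-C1 measures 1.57 Å (bond order 0.93), O7-C9 measures 1.59 Å (0.84). The point at 97% of that stretch is not the path's end: its energy stands 8.0 kcal/mol above the minimum at the product end of the path. The step has a reaction energy of -1.2 kcal/mol at B3LYP-D3(BJ)/def2-SVP in the gas phase, in electronic energy, between the minima at the two ends of the path.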